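`CC(=O)O[CH2:4][C:3]1([N+:7](C)(C)[O-:1])CCC1`

The bonds to be made and broken here are H4-O1, H4-C4 and C3-N7, in `CC(=O)O[CH2:4][C:3]1([N+:7](C)(C)[O-:1])CCC1>>CC(=O)O[CH:4]=[C:3]1CCC1.C[N:7](C)[OH:1]`.

The step drawn here, read from left to right, is a Cope elimination.

What is the reactant? It is an amine oxide on a cyclobutane ring. C3, a ring carbon, bears N7 and the side-chain carbon C4 beside its two ring neighbours. N7 carries a formal positive charge, two methyl groups and O1, which carries the formal negative charge. C4 is a methylene carbon: it bears H4, a second hydrogen and the oxygen of an acetate ester group.

Which way does each bond change? O1 takes H4 from C4: H4-O1 forms and H4-C4 breaks. C3-N7 breaks in the same step, and the reactant comes apart into two molecules.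

What is new in the products? One is an enol acetate: C4-C3 rises to a double bond, which stands outside the four-membered ring, and C4 now bears the ester oxygen and one hydrogen. The other is dimethylhydroxylamine, with a neutral N7 and with the former H4 on O1.

Both barriers are electronic energies in the gas phase, counted from the reactant at its lowest located minimum, on geometries from B3LYP-D3(BJ)/def2-SVP. This step's barrier is 21.8 kcal/mol at B3LYP/def2-SVP and 23.6 kcal/mol at B3LYP-D3(BJ)/def2-SVP: it moves by +1.8 kcal/mol. In its class the 81 steps computed alike have a median move of +0.7 kcal/mol; eight of ten moves range from -0.2 kcal/mol to +1.6 kcal/mol: this step lies over the upper end of that span. In size the class's median move, +0.7 kcal/mol, stays under the allowance, so the allowance matters more; the barrier at B3LYP-D3(BJ)/def2-SVP of a next step computed alike is estimated by its barrier at B3LYP/def2-SVP with the class's median added, give or take 0.9 kcal/mol: no fewer than eight of ten counted steps lay within the allowance. Taken as it is, this step's barrier at B3LYP/def2-SVP misses the one at B3LYP-D3(BJ)/def2-SVP by 1.8 kcal/mol; after the median is added the sum, 22.5 kcal/mol, stands 1.1 kcal/mol away, outside the allowance. This step belongs to the 81 steps counted. This step's barrier is better taken from ωB97M-V/def2-TZVP, which on the same geometries gives 31.2 kcal/mol.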